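Notes to self on the nitrile oxide series, written so I can rebuild it from the drawings. Take the 3-fluorophenyl case as the model: `Fc1cccc([C:3]#[N+:5][O-:9])c1.C[C:7]#[C:8]CO>>C[c:7]1[c:3](-c2cccc(F)c2)[n:5][o:9][c:8]1CO`. On the dipole side, `[O-:9][N+:5]#[C:3]c1cccc(F)c1`, C3 carries the aryl ring and is bonded to N5, and N5 is bonded to O9. O9 bears the negative formal charge and N5 the positive one. On the other side sits `C[C:7]#[C:8]CO`, and this molecule is the same in all four members: C7 carries a methyl group, C8 carries a hydroxymethyl group, and a triple bond joins them.

Two bonds form in every member, C3-C7 and O9-C8. At the transition state the reacting atoms form a ring of five atoms. In the drawn product C3, N5, O9, C8 and C7 make up the isoxazole ring, with the methyl group on C7 and the hydroxymethyl group on C8. All four members use the same labels for the reacting atoms.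

What varies is the group on C3 and nothing else. That group sits directly on one end of the forming C3-C7 bond. In the product it stands on the ring carbon next to C7, so it ends up beside the methyl group of C7.

As drawn, the members fall into two pairs. The aryl pair is the 3-fluorophenyl member, already shown, and the 3-cyanophenyl member, `N#Cc1cccc([C:3]#[N+:5][O-:9])c1`. In both, a benzene ring is bonded to C3 through one ring carbon, and the fluorine or the cyano group stands meta to that carbon. The alkyl pair is the ethyl member, `CC[C:3]#[N+:5][O-:9]`, and the isopropyl member, `CC(C)[C:3]#[N+:5][O-:9]`. In the ethyl member C3 is bonded to a methylene carbon carrying one methyl group. In the isopropyl member C3 is bonded to a carbon carrying two methyl groups.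

Now the reasoning from structure alone. The forecaster reasoned that the group on C3 would set the order of the barriers in two ways: through the electron demand of the dipole and through the room it would take up beside the forming C3-C7 bond. The forecaster pictured the alkyne as modestly electron-rich and the dipole as the acceptor, so anything pulling electron density from the nitrile oxide should bring the barrier down. The 3-cyanophenyl group should pull hardest and give the lowest barrier. The forecaster expected the 3-fluorophenyl member to come second, since fluorine would withdraw less than a cyano group. The forecaster thought that the two alkyl groups would push electron density into the dipole, and that both alkyl members would lie above both aryl members. The forecaster judged that isopropyl would be a slightly stronger donor than ethyl and that its two methyl arms would get in the way of the alkyne methyl near C7. Isopropyl should therefore give the highest barrier, with ethyl expected between the aryl pair and isopropyl.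

Time for energies. The convention for everything below: the level is ωB97M-V/def2-TZVP//B3LYP-D3(BJ)/def2-SVP in the gas phase, the energies are given in electronic energy and a barrier is counted from the separated molecules, unless something else is named.

Now the four barriers. The blind forecast that the barriers would rise in the order the 3-cyanophenyl member, the 3-fluorophenyl member, the ethyl member and the isopropyl member stays open: the calculation does not settle it: in rising order of the barrier in electronic energy above the separated molecules at ωB97M-V/def2-TZVP//B3LYP-D3(BJ)/def2-SVP in the gas phase: the 3-cyanophenyl member, 13.7 kcal/mol, and the 3-fluorophenyl member, 13.7 kcal/mol, and the isopropyl member, 13.7 kcal/mol, and the ethyl member, 14.0 kcal/mol, about the same. Across the series the calculation leaves a range of 0.3 kcal/mol between the lowest and the highest value of the barrier in electronic energy above the separated molecules at ωB97M-V/def2-TZVP//B3LYP-D3(BJ)/def2-SVP in the gas phase in the series.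

Which other quantity changes from member to member along with the barrier? One at a time, and the reaction energy comes up for inspection. In rising order of the reaction energy in electronic energy between the separate, relaxed molecules of the two sides at ωB97M-V/def2-TZVP//B3LYP-D3(BJ)/def2-SVP in the gas phase: the 3-cyanophenyl member, -84.1 kcal/mol; the 3-fluorophenyl member, -82.9 kcal/mol, and the ethyl member, -82.4 kcal/mol, and the isopropyl member, -82.3 kcal/mol, about the same.

Next question: how long are the two forming bonds at the saddle point? The optimised structures have C3-C7 at 2.20 Å and O9-C8 at 2.38 Å at the transition state of the 3-fluorophenyl member, then C3-C7 at 2.20 Å and O9-C8 at 2.43 Å at the transition state of the ethyl member. For the remaining two the calculation has C3-C7 at 2.21 Å and O9-C8 at 2.41 Å at the transition state of the isopropyl member, then C3-C7 at 2.21 Å and O9-C8 at 2.39 Å at the transition state of the 3-cyanophenyl member.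

One more convention, for how far each new bond has come: by bond order is meant the Wiberg bond order in the IAO basis, at B3LYP-D3(BJ)/def2-SVP. C3-C7 has covered 23% of the way to its product bond order at the transition state of the 3-fluorophenyl member, and O9-C8 has covered 17% of the way to its product bond order. C3-C7 has covered 23% of the way to its product bond order at the transition state of the ethyl member, and O9-C8 has covered 16% of the way to its product bond order. The same two bonds again: C3-C7 has covered 23% of the way to its product bond order at the transition state of the isopropyl member, and O9-C8 has covered 16% of the way to its product bond order. The remaining aryl case gives this: C3-C7 has covered 23% of the way to its product bond order at the transition state of the 3-cyanophenyl member, and O9-C8 has covered 16% of the way to its product bond order. As for where the saddle point sits on the path, the transition state is early in all four members.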